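Let us start with what is drawn. The ylide `C/[N+:9]([CH2-:6])=[CH:3]\C#N` has N9 in the middle, bearing a methyl group, with a bare methylene end at C6 and a cyano group on C3. The alkene `CO[C:2](C)=[CH2:8]` carries a methoxy group and a methyl group on C2, and C8 is a plain methylene end. C3-C2 forms and C6-C8 forms, and the product `CO[C@@]1(C)CCN(C)[C@@H]1C#N` is a five-membered ring with one nitrogen in it. The saddle point we look at is the endo one. Endo and exo go by the alkene's methyl group here, and not by its ether group.

The forecaster reasoned that the cyano group would pull charge from C3 and that the methoxy group would push charge onto C8. It reasoned that each end of the ylide would then meet the alkene carbon of like polarity, and that this should push the barrier upward, but it probably had the ylide's polarity reversed, since the cyano group stabilises negative charge at C3 and leaves C6 as the electrophilic end. The forecaster thought that the fully substituted C2 would add to the cost. For the reaction energy it expected two new single bonds to pay well, but it thought that the lost delocalisation of both partners would take something back.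

Before any energy we fix our convention: the level is ωB97M-V/def2-TZVP//B3LYP-D3(BJ)/def2-SVP in the gas phase and the energies are given in electronic energy, unless something else is named; a barrier is counted from the separated molecules. In this frame, the climb to the saddle point appears as a barrier in electronic energy above the separated molecules at ωB97M-V/def2-TZVP//B3LYP-D3(BJ)/def2-SVP in the gas phase that comes to 7.3 kcal/mol. The blind forecast of 16.0 kcal/mol for the barrier in electronic energy above the separated molecules at ωB97M-V/def2-TZVP//B3LYP-D3(BJ)/def2-SVP in the gas phase lies 8.7 kcal/mol over the calculated value. On the product side, the blind forecast of -41.0 kcal/mol for the reaction energy in electronic energy between the separate, relaxed molecules of the two sides at ωB97M-V/def2-TZVP//B3LYP-D3(BJ)/def2-SVP in the gas phase lies 17.8 kcal/mol over the calculated value.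

Now we walk through the kinds of energy. As a start, going from electronic energy to electronic energy with zero-point energy at B3LYP-D3(BJ)/def2-SVP in the gas phase raises the barrier, counted from the separated molecules, by 1.4 kcal/mol. Next, going from electronic energy to enthalpy at B3LYP-D3(BJ)/def2-SVP in the gas phase moves the barrier, counted from the separated molecules, by 0.9 kcal/mol, which counts as about the same. With the harmonic entropy included we write down a barrier in free energy (harmonic, 1 atm) above the separated molecules at ωB97M-V/def2-TZVP//B3LYP-D3(BJ)/def2-SVP in the gas phase that comes to 21.6 kcal/mol. The treatment after Grimme lets each vibration's entropy lie between that of a harmonic oscillator and that of a free rotor, closer to the rotor the softer the vibration, while zero-point energy and enthalpy stay harmonic. With it we obtain a barrier in free energy (low modes after Grimme, 1 atm) above the separated molecules at ωB97M-V/def2-TZVP//B3LYP-D3(BJ)/def2-SVP in the gas phase that comes to 22.0 kcal/mol. Changing the standard state as well leaves us with a barrier in free energy (low modes after Grimme, 1 M) above the separated molecules at ωB97M-V/def2-TZVP//B3LYP-D3(BJ)/def2-SVP in the gas phase that comes to 20.1 kcal/mol.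

What remains on our board is the level of theory: on the geometries optimised at B3LYP-D3(BJ)/def2-SVP, the saddle point's and those of the minima on both sides, the barrier in electronic energy above the separated molecules in the gas phase comes to 2.8 kcal/mol at B3LYP-D3(BJ)/def2-SVP, 7.3 kcal/mol at M06-2X/def2-TZVP, 2.2 kcal/mol at PBE0-D3(BJ)/def2-SVP, 7.9 kcal/mol at ωB97X-D/def2-TZVP and 7.3 kcal/mol at ωB97M-V/def2-TZVP.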